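Question: in `CC[C:9]#[N+:2][CH2-:3].C[C@H](Br)[CH:4]=[O:6]>>CC[C:9]1=[N:2][CH2:3][O:6][C@H:4]1[C@H](C)Br`, which bonds are new on the product side and which are gone?

In `[CH2-:3][N+:2]#[C:9]CC` an ethyl group sits on C9, which is triply bonded to N2; N2 carries a formal positive charge and is joined to C3, a methylene end with a formal negative charge. In `C[C@H](Br)[CH:4]=[O:6]` C4 is an aldehyde carbon, doubly bonded to O6 and carrying one hydrogen, and next to it stands a carbon that bears a bromine atom and a methyl group.

As drawn, from left to right, this step is a 1,3-dipolar cycloaddition of a nitrile ylide to a carbonyl group.

The ylide supplies C9, N2 and C3, the aldehyde supplies C4 and O6, and the product is the single neutral molecule `CC[C:9]1=[N:2][CH2:3][O:6][C@H:4]1[C@H](C)Br`. Two bonds are new: C9-C4 forms, joining the ethyl-bearing carbon to the aldehyde carbon, and C3-O6 forms, joining the methylene end to the aldehyde oxygen. No bond is broken as drawn. C4-O6 drops to a single bond, and the triple bond of the ylide stands as a double bond in the product. The two formal charges of the ylide are absent from the product. The new ring has five members: three carbons, one nitrogen and one oxygen. C4 is a stereocentre on the product side, drawn with one defined configuration.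

The class is one in which two molecules become one; energies, geometries and harmonic frequencies alike come from B3LYP-D3(BJ)/def2-SVP, gas phase; each reaction energy is the difference between the separate, relaxed molecules of the two sides: what the product side has, less what the reactant side has; 298.15 K, every species an ideal gas at 1 atm. The correction of this step is +19.7 kcal/mol: its reaction energy is -58.2 kcal/mol in electronic energy and -38.5 kcal/mol in free energy. Two molecules end as one, so free motion has turned into vibration: the entropy term alone comes to +15.3 kcal/mol; the remaining +4.4 kcal/mol of the correction comes from zero-point energy and thermal enthalpy. Across all classes, over 22,021 computed steps in which two molecules become one (none larger than 28 non-hydrogen atoms), the corrections have their median at +18.1 kcal/mol; +16.1 kcal/mol to +19.7 kcal/mol holds four in five; so a step of no known class is estimated by its electronic reaction energy plus 18.1 kcal/mol, with 2.0 kcal/mol as the margin. The margin is too narrow for some kinds of joining, though, whose correction is only about 15 kcal/mol. In this one class 51 steps are counted: median correction +19.9 kcal/mol, four fifths of them between +18.4 kcal/mol and +20.6 kcal/mol; the step told here stands inside that range. For a further step of the class: add 19.9 kcal/mol to its electronic reaction energy to obtain the one in free energy; margin 1.5 kcal/mol, as far as that range reaches from the median; it is the correction's spread that the margin measures: how accurate the reaction energy is at this level is another matter. On this step, by the count of molecules alone, -58.2 kcal/mol plus 18.1 kcal/mol gives -40.1 kcal/mol, 1.6 kcal/mol from the computed -38.5 kcal/mol: inside the count's margin of 2.0 kcal/mol. With the class known, -58.2 kcal/mol plus 19.9 kcal/mol comes to -38.3 kcal/mol, which leaves 0.2 kcal/mol to the computed -38.5 kcal/mol, inside the class's margin of 1.5 kcal/mol; here the class's rule comes nearer.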